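At the reactant end of the path no bond has started to change, and the two molecules are still just what came out of the bottle. The ring partner is `[cH:5]1[cH:10][n:9][n:3][cH:6][n:2]1` and the alkene is `COC[C:1](C(=O)OC)=[CH2:4]`. As drawn, the whole change is `[cH:5]1[cH:10][n:9][n:3][cH:6][n:2]1.COC[C:1](C(=O)OC)=[CH2:4]>>COC[C@@:1]1(C(=O)OC)[C@@H:10]2[CH:5]=[N:2][C@@H:6]([N:3]=[N:9]2)[CH2:4]1`. As drawn, from left to right, this step is a Diels-Alder reaction of an azine with an alkene.

Take the azine. It is a six-membered ring of three carbons and three nitrogens with no substituent: C5, C6 and C10 each carry one hydrogen. Walking round the ring from C10 gives N9, N3, C6, N2, C5 and back to C10. N9 and N3 are therefore neighbours, while N2 stands alone between the carbons C6 and C5. C10 and C6 are the two carbons that react, with two ring atoms between them on either way round. C10 has N9 and C5 beside it; C6 has two nitrogens beside it, N3 and N2.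

Now the alkene. Its double bond joins C1 and C4. C4 is a bare methylene end with two hydrogens. C1 carries no hydrogen: it holds a methyl ester group and a methoxymethyl group, so the two ends of the alkene are quite unlike.

Two bonds form. C10-C1 joins the ring carbon next to N9 to the substituted alkene carbon, and C6-C4 joins the ring carbon between two nitrogens to the methylene end. No bond breaks in this step, and no atom leaves. The other changes are changes of bond order in the drawing. C1-C4 drops to a single bond. In the starting ring, C10-N9, N3-C6, C5-C10 and C6-N2 each drop to a single bond, while N9-N3 and C5-N2 each rise to a double bond.

The product is `COC[C@@:1]1(C(=O)OC)[C@@H:10]2[CH:5]=[N:2][C@@H:6]([N:3]=[N:9]2)[CH2:4]1`, a bicycle. C10 and C6 are its bridgeheads, each still with its hydrogen, and three two-atom bridges link them: C5 and N2 joined by a double bond, N9 and N3 joined by a double bond, and C1 and C4 joined by a single bond. C1 is now a quaternary carbon, bonded to C10 and C4 and still holding the ester and methoxymethyl groups. C4 is a ring methylene between C1 and C6.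

How far a bond has come means the share that it has made of its change in Wiberg bond order between the path's two ends; energies are electronic, at B3LYP-D3(BJ)/def2-SVP, in the gas phase, counted from the complex of the two partners. The step has a barrier of 22.2 kcal/mol and a reaction energy of -5.6 kcal/mol. The saddle point in numbers: C10-C1 2.24 Å (bond order 0.33) and C6-C4 2.03 Å (bond order 0.46). At the saddle point the two forming bonds have come 42% of their way on the mean; its class, 422 steps computed alike, has a median of 42%, with eight of ten from 39% to 45%: this step lies inside that span. Of these steps the half with a reaction energy of -5.7 kcal/mol or under has its saddle points at a median of 41%, the other half at 44%: in this class the bonds have come less far at the saddle points of the more downhill steps; this step is of the less downhill half. Three classes computed alike, in the order of their median reaction energies, each with that median and with the median of how far the bonds have come at its saddle points: 88 steps of the kind an allylboration of an aldehyde: -35.9 kcal/mol, 38%; 88 steps of the kind a ring closure of an alpha-diazoimine to a 1,2,3-triazole: -20.4 kcal/mol, 20%; this step's own class, 422 steps: -5.7 kcal/mol, 42%. Within 3 points of the median of this step's class: there lie eight of ten or more of its steps, and so much a next step of the class has to allow for; less far the more downhill that next step is. For steps of this kind the more reliable ωB97M-V/def2-TZVP puts the reaction energy about 6 kcal/mol lower than B3LYP-D3(BJ)/def2-SVP does, which would make it about -12 kcal/mol for this step. At ωB97M-V/def2-TZVP the median reaction energy for this step's class would be about -12 kcal/mol in place of -5.7 kcal/mol.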